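How high is the barrier of this step, and how much does that number depend on the level of theory?

Begin with the ring of atoms in which the bonds change, and read it off the reaction as drawn: `Br[C:4]([CH:1]=[CH2:9])=[CH2:3].COC(OC)/[CH:2]=[N:8]/C>>COC(OC)[C@H:2]1[CH2:3][C:4](Br)=[CH:1][CH2:9][N:8]1C`. As drawn, from left to right, this step is a hetero-Diels-Alder reaction of a diene with a heterodienophile. The bromine sits on C4 of the diene, the dimethoxymethyl group on C2 of the heterodienophile, and the methyl group on N8. At the saddle point the reacting atoms form a ring of six atoms, C3, C4, C1, C9, N8 and C2 in turn, and the transition state is endo, with the dimethoxymethyl group as the reference group.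

Now go round that ring bond by bond. C3-C2 forms. C9-N8 forms. C3-C4 drops to a single bond, C1-C9 drops to a single bond, and C2-N8 drops to a single bond, while C4-C1 rises to a double bond.

The saddle point and the minima on both sides were optimised at B3LYP-D3(BJ)/def2-SVP. Every other level here is a single point on those geometries. That leaves three open questions. How high is the barrier at the geometry's own level? What does each of the other levels give on the same structures? And how far does each of them stand from the first value?

What follows is electronic energy at B3LYP-D3(BJ)/def2-SVP in the gas phase, with each barrier counted from the separated molecules, wherever nothing else is named. Here the step costs a 15.4 kcal/mol barrier above the separated molecules, in electronic energy at B3LYP-D3(BJ)/def2-SVP in the gas phase.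

Let us take the other levels one at a time. The first single point shows a 28.4 kcal/mol barrier above the separated molecules, in electronic energy at B3LYP/6-31G(d)//B3LYP-D3(BJ)/def2-SVP in the gas phase. Staying with that basis set, the next level shows a 15.9 kcal/mol barrier above the separated molecules, in electronic energy at B3LYP-D3(BJ)/6-31G(d)//B3LYP-D3(BJ)/def2-SVP in the gas phase. A change of basis set brings us to a 21.1 kcal/mol barrier above the separated molecules, in electronic energy at B3LYP-D3(BJ)/def2-TZVP//B3LYP-D3(BJ)/def2-SVP in the gas phase. A further level on that basis set has an 18.3 kcal/mol barrier above the separated molecules, in electronic energy at PBE0-D3(BJ)/def2-TZVP//B3LYP-D3(BJ)/def2-SVP in the gas phase. The remaining level returns to the basis set of the geometry, with a 19.5 kcal/mol barrier above the separated molecules, in electronic energy at ωB97X-D/def2-SVP//B3LYP-D3(BJ)/def2-SVP in the gas phase.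

Now look at the two ends of the step, the reactants and the product. The geometry's own level has a -36.8 kcal/mol reaction energy between the separate, relaxed molecules of the two sides, in electronic energy at B3LYP-D3(BJ)/def2-SVP in the gas phase. In the same order as before, the first single point has a -26.2 kcal/mol reaction energy between the separate, relaxed molecules of the two sides, in electronic energy at B3LYP/6-31G(d)//B3LYP-D3(BJ)/def2-SVP in the gas phase. The next one has a -35.7 kcal/mol reaction energy between the separate, relaxed molecules of the two sides, in electronic energy at B3LYP-D3(BJ)/6-31G(d)//B3LYP-D3(BJ)/def2-SVP in the gas phase. Then comes a -27.2 kcal/mol reaction energy between the separate, relaxed molecules of the two sides, in electronic energy at B3LYP-D3(BJ)/def2-TZVP//B3LYP-D3(BJ)/def2-SVP in the gas phase. After that we meet a -38.5 kcal/mol reaction energy between the separate, relaxed molecules of the two sides, in electronic energy at PBE0-D3(BJ)/def2-TZVP//B3LYP-D3(BJ)/def2-SVP in the gas phase. The list closes with a -44.4 kcal/mol reaction energy between the separate, relaxed molecules of the two sides, in electronic energy at ωB97X-D/def2-SVP//B3LYP-D3(BJ)/def2-SVP in the gas phase.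

That leaves the third question, so measure each barrier against the geometry's own level, keeping the same order. To begin with, going from B3LYP-D3(BJ)/def2-SVP to B3LYP/6-31G(d)//B3LYP-D3(BJ)/def2-SVP, in electronic energy in the gas phase, raises the barrier, counted from the separated molecules, by 13.0 kcal/mol. Next, going from B3LYP-D3(BJ)/def2-SVP to B3LYP-D3(BJ)/6-31G(d)//B3LYP-D3(BJ)/def2-SVP, in electronic energy in the gas phase, moves the barrier, counted from the separated molecules, by 0.5 kcal/mol: the two values count as about the same. With the change of basis set, going from B3LYP-D3(BJ)/def2-SVP to B3LYP-D3(BJ)/def2-TZVP//B3LYP-D3(BJ)/def2-SVP, in electronic energy in the gas phase, raises the barrier, counted from the separated molecules, by 5.7 kcal/mol. On that same basis set, going from B3LYP-D3(BJ)/def2-SVP to PBE0-D3(BJ)/def2-TZVP//B3LYP-D3(BJ)/def2-SVP, in electronic energy in the gas phase, raises the barrier, counted from the separated molecules, by 2.9 kcal/mol. And back on the basis set of the geometry, going from B3LYP-D3(BJ)/def2-SVP to ωB97X-D/def2-SVP//B3LYP-D3(BJ)/def2-SVP, in electronic energy in the gas phase, raises the barrier, counted from the separated molecules, by 4.1 kcal/mol.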